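In `C/[N:6]=[N+:5](\C)[N-:3]c1cccc(F)c1.FC(F)(F)[C:4]#[CH:7]>>C[N:6]1[N:5](C)[N:3](c2cccc(F)c2)[CH:7]=[C:4]1C(F)(F)F`, N3 carries a meta-fluorophenyl ring, while N5 and N6 each carry a methyl group. On the alkyne, C4 carries the trifluoromethyl group and C7 carries a hydrogen. The new bonds are N6-C4 and N3-C7, and they close a ring of five atoms.

The step drawn here, read from left to right, is a 1,3-dipolar cycloaddition of an azimine to an alkyne.

What barrier do these structures suggest? The forecaster reasoned that the azimine would be a high-lying dipole rich in electrons. It reasoned that the trifluoromethyl group would lower the accepting orbital of the alkyne. Donation from the dipole into the alkyne should then be strong. The fluorinated ring should temper the nucleophilicity of N3. The forecaster concluded that the donation would outweigh this tempering.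

What energy should the step release? The forecaster reasoned that two new sigma bonds would replace one alkyne pi bond and the delocalised dipole. It thought that two weak nitrogen-nitrogen single bonds in the product would limit the gain. It argued that the charge-separated azimine would add to the drive.

How high is the barrier in the calculation? Throughout, energies are given in electronic energy at ωB97M-V/def2-TZVP//B3LYP-D3(BJ)/def2-SVP in the gas phase, unless something else is named, and a barrier is counted from the separated molecules. The calculation finds a 10.4 kcal/mol barrier in electronic energy above the separated molecules at ωB97M-V/def2-TZVP//B3LYP-D3(BJ)/def2-SVP in the gas phase. The blind forecast of 13.0 kcal/mol for the barrier in electronic energy above the separated molecules at ωB97M-V/def2-TZVP//B3LYP-D3(BJ)/def2-SVP in the gas phase was 2.6 kcal/mol too high.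

What happens to that figure as the kind of energy changes? The vibrations enter with an 11.2 kcal/mol barrier in electronic energy with zero-point energy above the separated molecules at ωB97M-V/def2-TZVP//B3LYP-D3(BJ)/def2-SVP in the gas phase. The next kind brings a 10.8 kcal/mol barrier in enthalpy above the separated molecules at ωB97M-V/def2-TZVP//B3LYP-D3(BJ)/def2-SVP in the gas phase. The step after that brings a 23.8 kcal/mol barrier in free energy (harmonic, 1 atm) above the separated molecules at ωB97M-V/def2-TZVP//B3LYP-D3(BJ)/def2-SVP in the gas phase.

The treatment of low modes after Grimme gives each vibration an entropy between that of a harmonic oscillator and that of a free rotor, closer to the rotor the softer the vibration, while zero-point energy and enthalpy stay harmonic. This treatment yields a 24.7 kcal/mol barrier in free energy (low modes after Grimme, 1 atm) above the separated molecules at ωB97M-V/def2-TZVP//B3LYP-D3(BJ)/def2-SVP in the gas phase.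

What does the standard state do? The change brings a 21.9 kcal/mol barrier in free energy (harmonic, 1 M) above the separated molecules at ωB97M-V/def2-TZVP//B3LYP-D3(BJ)/def2-SVP in the gas phase. Applied to the softened modes, it brings a 22.8 kcal/mol barrier in free energy (low modes after Grimme, 1 M) above the separated molecules at ωB97M-V/def2-TZVP//B3LYP-D3(BJ)/def2-SVP in the gas phase.

Where does the step lead? The path closes with a -47.5 kcal/mol reaction energy in electronic energy between the minima at the two ends of the path at B3LYP-D3(BJ)/def2-SVP in the gas phase. The single-point energies give a -49.7 kcal/mol reaction energy in electronic energy between the minima at the two ends of the path at ωB97M-V/def2-TZVP//B3LYP-D3(BJ)/def2-SVP in the gas phase. The two sides yield a -64.0 kcal/mol reaction energy in electronic energy between the separate, relaxed molecules of the two sides at ωB97M-V/def2-TZVP//B3LYP-D3(BJ)/def2-SVP in the gas phase. The blind forecast of -52.0 kcal/mol for the reaction energy in electronic energy between the separate, relaxed molecules of the two sides at ωB97M-V/def2-TZVP//B3LYP-D3(BJ)/def2-SVP in the gas phase was 12.0 kcal/mol too high.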